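The forecaster thought at once of a bimolecular substitution with attack from the side opposite the chlorine. I want to retrace that thought before I look at any number.

I start with what is drawn. Partner A is `[N-:6]=[N+:7]=[N-:3]`, which bears N3, N6 and N7, and partner B is `COC(=O)[CH2:5][Cl:2]`, which bears Cl2 and C5. The labelled reaction is `[N-:6]=[N+:7]=[N-:3].COC(=O)[CH2:5][Cl:2]>>COC(=O)[CH2:5][N:6]=[N+:7]=[N-:3].[Cl-:2]`. C5 is a methylene carbon. It carries the chlorine Cl2 on one side and the carbonyl carbon of a methyl ester on the other. The anion is three nitrogens in a row, with formal negative charges on both ends. N6-C5 forms. C5-Cl2 breaks. Chloride leaves as `[Cl-]`, and the organic product is `COC(=O)CN=[N+]=[N-]`.

Now the forecast. The forecaster reasoned that the neighbouring carbonyl would take up electron density from the five-coordinate carbon. It reasoned that the same group would make the carbon more electrophilic from the start. The forecaster judged chloride a moderate leaving group. It thought that the polar aprotic medium would leave the anion fairly reactive. The forecaster pictured a small, linear nucleophile whose approach to the methylene should be open. From all this a barrier in the middle range was expected, with the cost of bringing two molecules together counted in.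

On geometry, the forecaster expected the bond to chlorine to be stretched and the new bond to nitrogen to be still well over its final length. The forecaster argued that the strong new bond and the help of the ester would keep the carbon midway between the two partners. The transition state should then be central.

That is the forecast. Now I walk through the calculation.

I begin with the shape of the path: the path runs in one stage. Next I ask how the three atoms line up, and the optimised saddle point has an angle N6-C5-Cl2 of 178° at the transition state.

Then the entering bond. The saddle point shows N6-C5 at 2.16 Å at the transition state. The forecast of 2.15 Å for N6-C5 is 0.01 Å shorter than the calculated value and counts as a hit. For scale, the finished bond is N6-C5 at 1.46 Å at the product end of the path.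

Then the leaving bond. It starts as C5-Cl2 at 1.83 Å at the reactant end of the path. I find C5-Cl2 at 2.28 Å at the transition state. As to this distance, the forecast of 2.35 Å for C5-Cl2 is 0.07 Å longer than the calculated value and counts as a hit.

Lengths are one measure. I want bond orders too, and I fix the meaning of the terms: the bond orders are of Wiberg's kind, in the IAO basis and the charges are IAO charges, at B3LYP-D3(BJ)/ma-def2-SVP (with p functions on hydrogen). The entering bond has a bond order of 0.29 for N6-C5 at the transition state, and the leaving one a bond order of 0.49 for C5-Cl2. Put as progress, N6-C5 has covered 29% of the way to its product bond order, and C5-Cl2 has covered 49% of the way to its product bond order. I note the mean as well: on average the two forming and breaking bonds stand at 39% of their change in bond order. Charge has moved between the partners: partner A has given up 0.35 e of charge at the transition state. Where does that put the saddle point along the path? The blind forecast that the transition state would be central does not hold: the saddle point is early.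

What remains is energy. I state the convention once: what follows is free energy (low modes after Grimme, 1 M) at ωB97M-V/def2-TZVP on geometries from B3LYP-D3(BJ)/ma-def2-SVP (with p functions on hydrogen) in a conductor-like polarizable continuum model of acetonitrile wherever nothing else is named, with each barrier counted from the separated molecules; the geometries were optimised in that medium too. I take the balance of the whole step before the climb. The calculation gives a reaction energy in free energy (low modes after Grimme, 1 M) between the separate, relaxed molecules of the two sides at ωB97M-V/def2-TZVP//B3LYP-D3(BJ)/ma-def2-SVP (with p functions on hydrogen) in a conductor-like polarizable continuum model of acetonitrile that comes to -14.5 kcal/mol.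

Now the height. How does it spread over the functionals? I commit to two of the others as markers. One functional yields a barrier of 17.0 kcal/mol in free energy (low modes after Grimme, 1 M) above the separated molecules at B3LYP-D3(BJ)/def2-TZVP//B3LYP-D3(BJ)/ma-def2-SVP (with p functions on hydrogen) in a conductor-like polarizable continuum model of acetonitrile. Another yields a barrier of 24.3 kcal/mol in free energy (low modes after Grimme, 1 M) above the separated molecules at ωB97X-D/def2-TZVP//B3LYP-D3(BJ)/ma-def2-SVP (with p functions on hydrogen) in a conductor-like polarizable continuum model of acetonitrile. The value I keep for this step is a barrier of 22.4 kcal/mol in free energy (low modes after Grimme, 1 M) above the separated molecules at ωB97M-V/def2-TZVP//B3LYP-D3(BJ)/ma-def2-SVP (with p functions on hydrogen) in a conductor-like polarizable continuum model of acetonitrile. Set against that number, the blind forecast of 18.5 kcal/mol for the barrier in free energy (low modes after Grimme, 1 M) above the separated molecules at ωB97M-V/def2-TZVP//B3LYP-D3(BJ)/ma-def2-SVP (with p functions on hydrogen) in a conductor-like polarizable continuum model of acetonitrile lies 3.9 kcal/mol under the calculated value.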